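`O=c1o[cH:6][cH:9][cH:1][c:8]1C(F)(F)F.[CH:2]#[CH:7]>>O=C1O[C@H:6]2[CH:9]=[CH:1][C@:8]1(C(F)(F)F)[CH:2]=[CH:7]2`

`O=c1o[cH:6][cH:9][cH:1][c:8]1C(F)(F)F.CO[C:7]#[CH:2]>>CO[C:7]1=[CH:2][C@@:8]2(C(F)(F)F)C(=O)O[C@@H:6]1[CH:9]=[CH:1]2`

Read from left to right, both reactions drawn here are of one class: each is a Diels-Alder reaction of a 2-pyrone with an alkyne.

Same in both members: the pyrone, `O=c1o[cH:6][cH:9][cH:1][c:8]1C(F)(F)F`. It is a six-membered ring of five carbons and one oxygen, with a carbonyl carbon next to that oxygen. Going round the ring from the ring oxygen, away from the carbonyl carbon: C6, C9, C1, C8, then back to the carbonyl carbon. C8 carries a trifluoromethyl group. The alkyne partner has C2 and C7 as its triple-bonded carbons: acetylene itself in the hydrogen member, `C#C`, and methoxyacetylene in the methoxy member, `C#COC`.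

Bond changes, the same for both members: two bonds form, C8-C2 and C6-C7, and no bond breaks as drawn. C9-C6 drops to a single bond, C8-C1 drops to a single bond, C1-C9 rises to a double bond, and the C2-C7 triple bond becomes a double bond.

The one change: C7 carries a hydrogen in the hydrogen member and a methoxy group, bonded through its oxygen, in the methoxy member. C7 gains a bond, to C6, so the group stands directly on a reacting atom. C2 carries a hydrogen in both members.

Products: each is a bridged bicyclic lactone. C6 and C8 are the bridgeheads, linked by three two-atom bridges: C1-C9, C2-C7, and the ester unit of carbonyl carbon and ring oxygen. In the methoxy member, the methoxy group stays on C7.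

The barriers are told in electronic energy, in the gas phase; the zero of both barriers is the separated molecules; no structure is optimised anew for either level: the geometries are those of B3LYP-D3(BJ)/def2-SVP; no lower barrier is named where the two lie within 1.0 kcal/mol.

At M06-2X/def2-TZVP one finds a barrier of 22.0 kcal/mol for the hydrogen member and of 21.5 kcal/mol for the methoxy member; at 0.5 kcal/mol apart the two are too close to call.

At ωB97M-V/def2-TZVP the barrier is 22.2 kcal/mol for the hydrogen member and 20.8 kcal/mol for the methoxy member: the two lie 1.4 kcal/mol apart, and the methoxy member has the lower barrier.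

Going from M06-2X/def2-TZVP to ωB97M-V/def2-TZVP, the barrier of the hydrogen member moves by +0.2 kcal/mol, that of the methoxy member by -0.7 kcal/mol; with its sign, as the methoxy member's barrier less the hydrogen member's, the gap reads -0.5 kcal/mol and then -1.4 kcal/mol: a move of 0.9 kcal/mol.

Taking the counted pairs of the class together, 533 pairs of 315 reactions, a gap moves by 0.3 kcal/mol in the median where a barrier moves by 0.5 kcal/mol (sizes alone), and by 0.6 kcal/mol or less in eight pairs of ten; where the gap is called at M06-2X/def2-TZVP, in 319 pairs, the order holds at ωB97M-V/def2-TZVP in 273, turns in none and is too close to call in 46; this pair is one of those counted.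

Turning to a further pair of the class, the gap at M06-2X/def2-TZVP carries over to ωB97M-V/def2-TZVP as it is, within 0.6 kcal/mol in eight cases of ten; against a gap's 0.3 kcal/mol, a barrier's own median move is 0.5 kcal/mol: more, but not twice as much; the 0.6 kcal/mol comes from the spread of the gaps' moves and holds nothing of the error of either level.

The gap of this pair moves by 0.9 kcal/mol, which lies beyond the 0.6 kcal/mol of eight in ten; at M06-2X/def2-TZVP the two are too close to call; at ωB97M-V/def2-TZVP the methoxy member has the lower barrier.

How often such an estimate holds was counted on some computed cases of the class; for further cases it may hold less often.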